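Which bonds change when this chlorine-bearing cation closes its ring, and how high is the barrier?

Start with the groups in the drawing, `Cl[C+:5]([CH:4]=[CH2:3])[C:8](c1ccccc1)=[CH2:1]>>Cl[C:5]1=[C:8](c2ccccc2)[CH2:1][CH2:3][CH+:4]1`: the chlorine atom sits on C5, the carbon with the formal positive charge, and the phenyl group sits on its neighbour C8. As drawn, from left to right, this step is a 4 pi electrocyclic ring closure of a pentadienyl cation.

Now follow the carbon skeleton. C5 is bonded to three partners: the chlorine atom, C4 and C8. C4 bears one hydrogen and is double-bonded to C3, a methylene end. C8 bears the phenyl group and is double-bonded to C1, the other methylene end. The chain therefore runs C3, C4, C5, C8, C1: five carbons, with a methylene group at each end and the chlorine atom on the middle carbon. The two arms of the chain differ at one position: C4 carries a hydrogen where C8 carries the phenyl group.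

The two ends of the chain are the atoms that join. C3-C1 forms, and it is the only new bond between atoms of the skeleton. C3-C4 drops to a single bond. C8-C1 drops to a single bond. No bond breaks in this step, and the chlorine atom and the phenyl group stay on the carbons that bore them.

What is new in the product, `Cl[C:5]1=[C:8](c2ccccc2)[CH2:1][CH2:3][CH+:4]1`, is a five-membered carbon ring. In it, the carbon bearing chlorine and the carbon bearing phenyl are joined by a double bond as drawn, and the formal positive charge stands on C4, which keeps its hydrogen.

Counted from the reactant at its lowest located minimum: electronic energies, gas phase, geometries from B3LYP-D3(BJ)/def2-SVP throughout. From B3LYP-D3(BJ)/def2-SVP to B3LYP-D3(BJ)/def2-TZVP this step's barrier goes from 6.6 kcal/mol to 6.2 kcal/mol: by -0.4 kcal/mol. In its class, 87 steps computed alike, the same change comes to +0.1 kcal/mol in the median and to between -0.8 kcal/mol and +0.4 kcal/mol in eight of ten: this step lies inside that span. Between B3LYP-D3(BJ)/def2-SVP and B3LYP-D3(BJ)/def2-TZVP the class's median move is small, +0.1 kcal/mol: on a next step of this class computed alike it is the allowance that counts: 0.9 kcal/mol around the barrier at B3LYP-D3(BJ)/def2-SVP with the median added, as in eight of ten or more of these steps. For this step the sum is 6.7 kcal/mol and the barrier at B3LYP-D3(BJ)/def2-TZVP 6.2 kcal/mol: 0.5 kcal/mol apart, within the allowance; taken as it is, the barrier at B3LYP-D3(BJ)/def2-SVP misses that at B3LYP-D3(BJ)/def2-TZVP by 0.4 kcal/mol; this step is one of the 87 steps counted.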